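`COC(=O)[CH2:4][CH2:2][S@:3](C)=[O:7]`

The bonds to make and break, H4-O7 on one side and H4-C4 and C2-S3 on the other, can be read from `COC(=O)[CH2:4][CH2:2][S@:3](C)=[O:7]>>COC(=O)[CH:4]=[CH2:2].C[S:3][OH:7]`. As drawn, from left to right, this step is a sulfoxide syn elimination.

The reactant is the methyl ester of a three-carbon acid with a sulfoxide at the end of the chain. C4 stands next to the ester carbonyl and carries two hydrogens, one of which is the named H4. Its neighbour C2 is a methylene carbon that joins the chain to S3. S3 carries a methyl group, a double bond to O7 and the bond to C2, and it is drawn with a defined configuration. Read along the skeleton, the reacting atoms form a row: H4, C4, C2, S3, O7. H4 and O7 are the two ends of that row, and they have no bond to each other in the reactant. The ester's carbonyl carbon, its methoxy group and the methyl group on S3 carry no labels, and none of their bonds changes in the drawing.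

One molecule stands on the left and two stand on the right. Two bonds break, H4-C4 and C2-S3, one bond forms, H4-O7, C4-C2 rises to a double bond, and S3-O7 drops to a single bond. That new double bond belongs to `[CH2:2]=[CH:4]C(=O)OC`, methyl acrylate, in which C4 bears one hydrogen and the ester group and C2 is a terminal methylene carbon. The new H4-O7 bond belongs to `C[S:3][OH:7]`, in which S3 bears the methyl group and O7, and O7 bears the former H4.

In this class one molecule passes through the saddle point; level, geometries and harmonic frequencies: B3LYP-D3(BJ)/def2-SVP, gas phase; both barriers count from the reactant at its lowest located minimum. The energy that vibrations keep at absolute zero, the zero-point energy, differs between starting point and saddle point: that difference is added. In electronic energy 16.1 kcal/mol, with zero-point energy 12.9 kcal/mol: this reaction's correction comes to -3.2 kcal/mol. Over 66 counted reactions of the class: a median of -4.0 kcal/mol, -4.3 kcal/mol to -3.6 kcal/mol for four in five. For a further reaction of the class: its electronic barrier less 4.0 kcal/mol, margin 0.4 kcal/mol: enough in at least four of five counted reactions. For this reaction the median correction gives 12.1 kcal/mol, the computed barrier 12.9 kcal/mol: a gap of 0.8 kcal/mol, outside the margin. A basis as small as def2-SVP describes oxidised sulfur poorly. With the geometries unchanged, a better level, ωB97M-V/def2-TZVP, gives this step an electronic barrier of 25.3 kcal/mol.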